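How far along its path does the saddle point of this step lie, and where does that place the step among the others of its class? The bonds to be made and broken stand in the labelled reaction `Clc1ccc(/[CH:3]=[CH:5]/[CH2:4][O:6][C:2]#[N:8])cc1>>Clc1ccc([C@@H:3]([N:8]=[C:2]=[O:6])[CH:5]=[CH2:4])cc1`: N8-C3 is the new bond, and O6-C4 breaks. As drawn, from left to right, this step is a [3,3]-sigmatropic rearrangement of an allylic cyanate or thiocyanate to an isocyanate or isothiocyanate.

The reactant, `Clc1ccc(/[CH:3]=[CH:5]/[CH2:4][O:6][C:2]#[N:8])cc1`, is the allylic cyanate. Its chain starts at the aromatic ring and runs to C3, on to C5 and C4, then through O6 to C2, and it ends at N8. C3 and C5 are joined by a double bond, drawn trans, with the aromatic ring on C3 and the methylene carbon C4 on C5 standing across from each other. O6 links C4 to the cyano group, in which C2 and N8 share a triple bond.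

The product, `Clc1ccc([C@@H:3]([N:8]=[C:2]=[O:6])[CH:5]=[CH2:4])cc1`, is the isocyanate. Here N8 sits on C3, C2 is double-bonded to both N8 and O6, and C5 and C4 make up a terminal vinyl group on C3.

Besides the one bond that forms and the one that breaks, four bonds change as drawn. C2-O6 rises to a double bond, and C4-C5 rises to a double bond. N8-C2 drops to a double bond, and C5-C3 drops to a single bond. At the saddle point the reacting atoms C3, C5, C4, O6, C2 and N8 form a ring of six atoms.

The groups on these atoms are few. C3 carries one hydrogen and the para-chlorophenyl group, so the new bond to nitrogen forms at a benzylic carbon. C5 carries one hydrogen, and C4 carries two. The chlorine stands on the aromatic ring, para to the carbon that bears C3. In the product C3 holds four different groups, namely hydrogen, the aromatic ring, the isocyanate nitrogen N8 and the vinyl group, and it is drawn with one configuration.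

Counted from the minimum at the reactant end of the path, the energies are electronic, at B3LYP-D3(BJ)/def2-SVP in the gas phase; how far a bond has come is measured by the share made of its change in Wiberg bond order from end to end of the path. 12.9 kcal/mol up to the saddle point, -25.5 kcal/mol from end to end of the path. At the saddle point N8-C3 measures 2.52 Å (bond order 0.15) and O6-C4 measures 2.10 Å (bond order 0.30). 40%: so far, on the mean, the two forming and breaking bonds have come at the saddle point; over 162 steps of the class, computed alike, the median is 38%, and the middle eight tenths run from 34% to 41%: this step lies at the upper edge of that span. These steps split at their median reaction energy, -29.8 kcal/mol: the more downhill half has its saddle points at a median of 36%, the other half at 40%: in this class the bonds have come less far at the saddle points of the more downhill steps; this step is of the less downhill half. Beside two other classes computed alike, from the most downhill on, each with its median reaction energy and the median of how far the bonds have come at its saddle points: a 1,3-dipolar cycloaddition of a nitrone to an alkyne, 223 steps: -43.3 kcal/mol, 31%; this step's class, 162 steps: -29.8 kcal/mol, 38%; a loss of carbon monoxide from a pyrrole-2,3-dione to an imidoylketene, 49 steps: +39.7 kcal/mol, 75%. At the more reliable ωB97M-V/def2-TZVP the median reaction energy for the loss of carbon monoxide from a pyrrole-2,3-dione to an imidoylketene would be about +31 kcal/mol in place of +39.7 kcal/mol.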